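`[CH:1]#[N+:5][NH-:9].C/[CH:4]=[CH:8]/CO`

Hydrogen is the only substituent on C1 and on N9 of `[CH:1]#[N+:5][NH-:9]`, whereas `C/[CH:4]=[CH:8]/CO` bears a methyl group on C4 and a hydroxymethyl group on C8, with its double bond drawn trans. The whole step as drawn is `[CH:1]#[N+:5][NH-:9].C/[CH:4]=[CH:8]/CO>>C[C@H:4]1[CH:1]=[N:5][NH:9][C@@H:8]1CO`. As drawn, from left to right, this step is a 1,3-dipolar cycloaddition of a nitrile imine to an alkene.

In the nitrile imine, C1 carries one hydrogen and is triply bonded to N5, which bears the formal positive charge. N5 is singly bonded to N9, which bears the formal negative charge and one hydrogen. In the alkene, C4 and C8 are the two atoms of the double bond, and each carries one hydrogen. The oxygen of the hydroxymethyl group stands two bonds from C8 and takes no part in the bond changes as drawn.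

Two bonds form. C1-C4 joins the carbon end of the nitrile imine to the alkene carbon that bears the methyl group, and N9-C8 joins the nitrogen end to the alkene carbon that bears the hydroxymethyl group. C1-N5 drops to a double bond, and C4-C8 drops to a single bond. At the saddle point, C1, N5, N9, C8 and C4 form a ring of five atoms.

New in `C[C@H:4]1[CH:1]=[N:5][NH:9][C@@H:8]1CO` is a five-membered ring closed by C1-C4 and N9-C8. C1 bears one hydrogen and a double bond to N5, N9 keeps its hydrogen, and N5 and N9 carry no formal charge. C4 and C8 are stereocentres, bearing the methyl and hydroxymethyl groups respectively.

Electronic energies in the gas phase, barriers from the separated molecules; both levels on geometries from B3LYP-D3(BJ)/def2-SVP. -1.1 kcal/mol: by so much this step's barrier moves from M06-2X/def2-TZVP, 10.0 kcal/mol, to ωB97M-V/def2-TZVP, 8.9 kcal/mol. Among the 173 steps of its class computed alike the median move is -1.2 kcal/mol; between -1.7 kcal/mol and -0.7 kcal/mol lie eight of ten: this step lies inside that span. The barrier at M06-2X/def2-TZVP with the class's median added came within 0.5 kcal/mol of the barrier at ωB97M-V/def2-TZVP in eight of ten or more of these steps: allow for as much on a next step of the class. This step's own sum, 8.8 kcal/mol, misses its barrier at ωB97M-V/def2-TZVP by 0.1 kcal/mol: within the allowance; without the median added the miss is 1.1 kcal/mol; this step is itself among the 173 steps counted.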